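`FC(F)(F)[C:6]#[N+:9][O-:8].O=C1C=CC(=O)N1C[CH:5]=[CH2:7]`

Start with a ring of five atoms: C6, N9 and O8 from one molecule, C5 and C7 from the other. Here is the reaction as drawn for the trifluoromethyl member, `FC(F)(F)[C:6]#[N+:9][O-:8].O=C1C=CC(=O)N1C[CH:5]=[CH2:7]>>O=C1C=CC(=O)N1C[C@@H:5]1[C:6](C(F)(F)F)=[N:9][O:8][CH2:7]1`, and here it is for the hydrogen member, `[CH:6]#[N+:9][O-:8].O=C1C=CC(=O)N1C[CH:5]=[CH2:7]>>O=C1C=CC(=O)N1C[C@H:5]1[CH:6]=[N:9][O:8][CH2:7]1`. What do you see happening? Two bonds form, C6-C5 and O8-C7. C5-C7 drops to a single bond, and C6-N9 is drawn triple on the left and double on the right.

What has been changed between the two reactions? One group only, the group on C6: a trifluoromethyl group in one member, a hydrogen in the other. And where does it sit relative to the reacting atoms? Directly on an atom that gains a bond, as C6 is one of the two atoms of C6-C5. Two questions are now open. Does this group alter the barrier, and in which direction? And what does the transition state look like at C6-C5, and then at O8-C7, a bond that touches neither C6 nor its group?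

Take the energy to begin with. Unless something else is named, barriers are counted from the separated molecules and given in electronic energy, in the gas phase, at ωB97M-V/def2-TZVP//B3LYP-D3(BJ)/def2-SVP. For this pair, the calculation finds that going from the hydrogen member to the trifluoromethyl member lowers the barrier in electronic energy above the separated molecules at ωB97M-V/def2-TZVP//B3LYP-D3(BJ)/def2-SVP in the gas phase by 3.7 kcal/mol, from 14.3 kcal/mol to 10.6 kcal/mol.

Now the two saddle points. The group stands on C6. The bond to ask about next is C6-C5, and then O8-C7. By bond order is meant the Wiberg bond order in the IAO basis, at B3LYP-D3(BJ)/def2-SVP. How far has each bond come in each member, and how evenly do the two change? The two members are about the same in the mean share of their change in bond order that the two forming bonds have made, the share of its change in bond order that C6-C5 has made, the share of its change in bond order that O8-C7 has made and the synchronicity, all at the transition state. And where on the path does the saddle point stand? In the computed paths, the transition state is early in both members.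

Where does the step end? Follow each path on to its ring product, `O=C1C=CC(=O)N1C[C@H]1CON=C1C(F)(F)F` for one member and `O=C1C=CC(=O)N1C[C@H]1C=NOC1` for the other. On the computed energies, the reaction energy in electronic energy between the separate, relaxed molecules of the two sides at ωB97M-V/def2-TZVP//B3LYP-D3(BJ)/def2-SVP in the gas phase for the hydrogen member, -50.4 kcal/mol, is higher than that for the trifluoromethyl member, -57.2 kcal/mol.

Finally, how far does the effect on the barrier hang on the level of theory? You can judge that for yourself from the barriers at the level of the geometries. Set beside the first pair, the barrier in electronic energy above the separated molecules at B3LYP-D3(BJ)/def2-SVP in the gas phase for the hydrogen member, 9.3 kcal/mol, is higher than that for the trifluoromethyl member, 5.0 kcal/mol.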